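Student: How much does the barrier of this rearrangement depend on the level of theory?

Tutor: Begin with the ring of four reacting atoms at the saddle point of `C/[CH:7]=[N:3]\C[CH2:6][O:2]O>>C[CH:7]([N:3]1C[CH2:6]1)[O:2]O`: C6, N3, C7 and O2. Let us read the drawn structures atom by atom. On the left, C7 is double-bonded to N3, N3 leads through an unlabelled methylene carbon to C6, and C6 carries O2, which in turn carries a second oxygen. On the right, O2 is bonded to C7, and N3 and C6 close a three-membered ring with that methylene carbon. So C6-N3 forms, C7-O2 forms, C6-O2 breaks, and C7-N3 drops to a single bond.

The saddle point and the minima on both sides were optimised at B3LYP-D3(BJ)/def2-SVP in the gas phase. Each other level here is a single point on those geometries: B3LYP/def2-SVP, M06-2X/def2-TZVP and ωB97M-V/def2-TZVP. What does going to each of these levels do to the barrier, and in which direction? How high is the barrier at each of them? And what does each give for the reaction energy? One convention comes before any number: barriers are counted from the minimum at the reactant end of the path; unless something else is named they are given in electronic energy, in the gas phase, at B3LYP-D3(BJ)/def2-SVP.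

Start with the shifts, and take the level on the same basis set as the geometry's own. As the calculation has it, in electronic energy in the gas phase, the change from B3LYP-D3(BJ)/def2-SVP to B3LYP/def2-SVP//B3LYP-D3(BJ)/def2-SVP moves the barrier, counted from the minimum at the reactant end of the path, by 0.6 kcal/mol, which counts as about the same. Now turn to the two levels on the other basis set. For the next of them, in electronic energy in the gas phase, the change from B3LYP-D3(BJ)/def2-SVP to M06-2X/def2-TZVP//B3LYP-D3(BJ)/def2-SVP raises the barrier, counted from the minimum at the reactant end of the path, by 5.5 kcal/mol. And for the last, in electronic energy in the gas phase, the change from B3LYP-D3(BJ)/def2-SVP to ωB97M-V/def2-TZVP//B3LYP-D3(BJ)/def2-SVP raises the barrier, counted from the minimum at the reactant end of the path, by 1.8 kcal/mol.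

With the shifts in hand, the barriers themselves come next, in the same order of levels, opening with the geometry's own. As computed, on the geometries optimised at B3LYP-D3(BJ)/def2-SVP, the saddle point's and those of the minima on both sides, the barrier in electronic energy above the minimum at the reactant end of the path in the gas phase comes to 71.9 kcal/mol at B3LYP-D3(BJ)/def2-SVP, 72.6 kcal/mol at B3LYP/def2-SVP, 77.5 kcal/mol at M06-2X/def2-TZVP and 73.7 kcal/mol at ωB97M-V/def2-TZVP.

That leaves the two ends of the path, the open chain on the left and the three-membered ring on the right. The geometry's own level gives a reaction energy in electronic energy between the minima at the two ends of the path at B3LYP-D3(BJ)/def2-SVP in the gas phase that comes to 13.6 kcal/mol. Next in the same order stands a reaction energy in electronic energy between the minima at the two ends of the path at B3LYP/def2-SVP//B3LYP-D3(BJ)/def2-SVP in the gas phase that comes to 13.2 kcal/mol. Then comes a reaction energy in electronic energy between the minima at the two ends of the path at M06-2X/def2-TZVP//B3LYP-D3(BJ)/def2-SVP in the gas phase that comes to 9.1 kcal/mol. The last level gives a reaction energy in electronic energy between the minima at the two ends of the path at ωB97M-V/def2-TZVP//B3LYP-D3(BJ)/def2-SVP in the gas phase that comes to 11.4 kcal/mol.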